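For later me: the groups on the reacting atoms, straight off the drawing of `COC(=O)[C:2]([C:6](C(C)(C)C)=[CH2:8])=[N+:4]=[N-:1]>>COC(=O)[C:2]1=[C:6](C(C)(C)C)[CH2:8][N:1]=[N:4]1`. C2 is the diazo carbon, and it carries the methyl ester group, whose carbonyl carbon is bonded directly to C2. Its other carbon neighbour is the alkene carbon C6, so C2 has no hydrogen. C6 bears a tert-butyl group, attached through that group's central carbon, which holds three methyl groups. C6 also has a double bond to C8. C8 is a methylene end with two hydrogens and no other group. N4 is bonded to C2 and N1 and has a formal plus charge. N1 is the terminal nitrogen, with a formal minus charge and nothing else on it. Read along the chain N1, N4, C2, C6, C8: the two ends are a bare nitrogen and a bare methylene carbon, and the substituents stand on C2 and C6.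

As drawn, from left to right, this step is a 1,5-electrocyclisation of a vinyldiazo compound to a 3H-pyrazole.

Now the account of the bonds. One molecule goes to one molecule: the same atoms appear on both sides, nothing enters and nothing leaves, and both nitrogens stay in the structure. C8-N1 forms, and it is the one new bond in the drawing: the two ends of the chain meet. The product ring has five atoms: C2, C6, C8, N1 and N4. C8-C6 drops to a single bond. C6-C2 rises to a double bond. C2-N4 drops to a single bond. N4-N1 is drawn as a double bond on both sides, so the drawing alone shows it no change. The formal charges on N4 and N1 are gone, and the product is drawn neutral at every atom. In the product ring the ester group stays on C2 and the tert-butyl group stays on C6, and these two carbons now make up the ring's carbon-carbon double bond. C8 keeps both hydrogens and is the ring's methylene, between C6 and N1. No hydrogen moves and no substituent moves. The ester's carbonyl and methoxy parts are untouched in the drawing, and so are the three methyl groups.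

How far a bond has come means the share that it has made of its change in Wiberg bond order between the path's two ends; energies are electronic, at B3LYP-D3(BJ)/def2-SVP, in the gas phase, counted from the minimum at the reactant end of the path. This step's barrier is 25.8 kcal/mol and its reaction energy -7.2 kcal/mol. The saddle point in numbers: C8-N1 2.14 Å (bond order 0.44). There the forming bond has come 41% of its way; in its class, 58 steps computed alike, the median is 41% and eight of ten lie between 38% and 43%: this step lies inside that span. Up to a reaction energy of -2.4 kcal/mol, their median, these steps make up the half with the lower reaction energies, with saddle points at a median of 40%; the other half at 42%: in this class the bonds have come less far at the saddle points of the steps with the lower reaction energies; this step is of the half with the lower reaction energies. Three classes, computed alike and ordered by their median reaction energies, each with that median and, behind it, the median of how far the bonds have come at its saddle points: a diimide reduction of an alkyne, 67 steps: -89.5 kcal/mol, 15%; a ring closure of an alpha-diazoimine to a 1,2,3-triazole, 54 steps: -22.4 kcal/mol, 20%; this step's class, 58 steps: -2.4 kcal/mol, 41%. A next step of this step's class has 3 points to allow for around the class's median: eight of ten or more of its steps keep within that; less far the lower that next step's reaction energy. At the more reliable ωB97M-V/def2-TZVP the median reaction energy for this step's class would be about -9 kcal/mol in place of -2.4 kcal/mol.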